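Notes to self, one fork. Both paths start from the same two molecules, the diazo compound `C[C:2](C)=[N+:5]=[N-:4]` and the alkene `CCC/[CH:6]=[CH:1]/C`, and what differs is which alkene carbon ends up on which end of the diazo unit.

In the diazo compound, C2 carries two methyl groups and is double-bonded to N5, and N5 is double-bonded to the terminal N4; the drawing puts a formal plus charge on N5 and a formal minus charge on N4. In the alkene, C6 carries the propyl chain and C1 carries the methyl group. C2 and N4 are the two atoms that have to pick up new bonds, and C6 and C1 are the atoms they go to, so there are two ways of pairing them.

Path 1 is drawn as `C[C:2](C)=[N+:5]=[N-:4].CCC/[CH:6]=[CH:1]/C>>CCC[C@H:6]1[N:4]=[N:5][C:2](C)(C)[C@@H:1]1C`. Here C2-C1 forms and N4-C6 forms, which puts the methyl-bearing carbon next to the dimethyl carbon and the propyl-bearing carbon on nitrogen, and the product is `CCC[C@H]1N=NC(C)(C)[C@@H]1C`. Path 2 is drawn as `C[C:2](C)=[N+:5]=[N-:4].CCC/[CH:6]=[CH:1]/C>>CCC[C@@H:6]1[C:2](C)(C)[N:5]=[N:4][C@H:1]1C`. Here C2-C6 forms and N4-C1 forms, the pairing swaps, and the product is `CCC[C@H]1[C@H](C)N=NC1(C)C`. Each product is a five-membered ring holding a nitrogen-nitrogen double bond, and the formal charges of the diazo unit are gone. The two products have the same atoms and differ in where the propyl and methyl groups stand relative to the nitrogens.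

Now the bonds that change besides the new ones. By bond order is meant the Wiberg bond order in the IAO basis, by charge the IAO charge, at B3LYP-D3(BJ)/def2-SVP. On either path C2-N5 drops to a single bond and C1-C6 drops to a single bond. N5-N4 is drawn double on both sides.

Open questions, with nothing decided yet. How far have the two new bonds come at each transition state, and is one of the pair further on than the other? What charge do the two alkene carbons carry there? How high is each barrier, and how wide is the gap between them? Does the choice of pairing show up in the reaction energy?

Path 1 comes up now. At its transition state the reacting atoms form a ring of five atoms: C2, N5, N4, C6 and C1. Which of C2-C1 and N4-C6 has come further? At the transition state of path 1, C2-C1 and N4-C6 are about equally far along. The alkene carbons carry a charge of -0.15 e on C1 at the transition state of path 1 and a charge of -0.15 e on C6.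

Path 2 next, where the reacting atoms again form a ring of five atoms. Which of C2-C6 and N4-C1 has come further? At the transition state of path 2, C2-C6 and N4-C1 are about equally far along. The alkene carbons carry a charge of -0.16 e on C6 at the transition state of path 2 and a charge of -0.14 e on C1. Read atom by atom: on path 1, C1 is the carbon bonding to C2 and C6 the one bonding to N4, and on path 2 those roles swap.

Energies now, and one convention for them. Unless something else is named, an energy here is an electronic energy at ωB97M-V/def2-TZVP on geometries from B3LYP-D3(BJ)/def2-SVP in the gas phase and a barrier is counted from the separated molecules. With both transition states in view, the question is how high each one stands. The barrier in electronic energy above the separated molecules at ωB97M-V/def2-TZVP//B3LYP-D3(BJ)/def2-SVP in the gas phase on path 2, 14.7 kcal/mol, and that on path 1, 14.9 kcal/mol, are about the same. How wide is the gap? The barrier in electronic energy above the separated molecules at ωB97M-V/def2-TZVP//B3LYP-D3(BJ)/def2-SVP in the gas phase of path 1 and that of path 2 lie 0.2 kcal/mol apart, which counts as about the same. Can one path be named on these numbers? Path 2 and path 1 lie too close to name a winner.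

Where do the transition states stand on the way from reactants to products? The transition state is early in both paths. And the measures of bond progress, and the charges on C2 and N4? The two paths are about the same in the mean share of their change in bond order that the two forming bonds have made, the charge on C2, the charge on N4 and the synchronicity, all at the transition state. What stays different is the pairing itself: C2 meets C1 on path 1 and C6 on path 2.

Each path ends at its own product. What does the reaction energy say about the two? The reaction energy in electronic energy between the separate, relaxed molecules of the two sides at ωB97M-V/def2-TZVP//B3LYP-D3(BJ)/def2-SVP in the gas phase on path 2, -43.0 kcal/mol, and that on path 1, -43.3 kcal/mol, are about the same. Last, the barriers again, straight from the geometry calculations: the barrier in electronic energy above the separated molecules at B3LYP-D3(BJ)/def2-SVP in the gas phase on path 2, 11.7 kcal/mol, and that on path 1, 11.8 kcal/mol, are about the same.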